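`[H]/N=C(/C)[NH:7][CH:1]=O.C[C:8]#[CH:4]`

Two bonds have to be made and one broken: C8-C1 and N7-C4 form, N7-C1 breaks. What do the drawn structures say about the atoms involved? In `[H]/N=C(/C)[NH:7][CH:1]=O`, the formyl carbon C1 is bonded to N7. In `[CH:4]#[C:8]C`, C4 is the terminal carbon and C8 carries the methyl group. In `[H]/N=C(/C)[NH:7]/[CH:4]=[C:8](/C)[CH:1]=O`, C1 is bonded to C8 and N7 to C4, so the formyl carbon has passed from nitrogen to carbon. C8-C4 is drawn triple in `C#CC` and double in `[H]/N=C(/C)N/C=C(/C)C=O`.

What has to be known before any energy means anything? First, where the structures come from. The saddle point, at which the reacting atoms form a ring of four atoms, and the minima on both sides were optimised at B3LYP-D3(BJ)/def2-SVP. Every other level here is a single-point energy on those same structures. What follows is electronic energy at B3LYP-D3(BJ)/def2-SVP in the gas phase wherever nothing else is named, with each barrier counted from the separated molecules.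

Two questions stay open. How high is the barrier to this step? And by how much does its value differ from level to level? Each is a question about this one saddle point, and the differences come first.

What does the dispersion term do on these structures? At B3LYP-D3(BJ)/def2-SVP, in electronic energy, the D3(BJ) dispersion term lowers the barrier, counted from the separated molecules, by 5.4 kcal/mol.

What happens with a different functional and a different basis set, at M06-2X/def2-TZVP? In electronic energy in the gas phase, the change from B3LYP-D3(BJ)/def2-SVP to M06-2X/def2-TZVP//B3LYP-D3(BJ)/def2-SVP raises the barrier, counted from the separated molecules, by 5.6 kcal/mol.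

And at ωB97M-V/def2-TZVP, on the same structures? In electronic energy in the gas phase, the change from B3LYP-D3(BJ)/def2-SVP to ωB97M-V/def2-TZVP//B3LYP-D3(BJ)/def2-SVP raises the barrier, counted from the separated molecules, by 3.9 kcal/mol.

A shift gives a difference, and the first question asked for a height. On the geometries optimised at B3LYP-D3(BJ)/def2-SVP, the saddle point's and those of the minima on both sides, the barrier in electronic energy above the separated molecules in the gas phase comes to 52.3 kcal/mol at B3LYP-D3(BJ)/def2-SVP, 57.7 kcal/mol at B3LYP/def2-SVP, 57.9 kcal/mol at M06-2X/def2-TZVP and 56.2 kcal/mol at ωB97M-V/def2-TZVP.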